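Apart from a single substituent, both members of this pair carry the same set of groups around the reacting atoms. In the hydrogen member, `N[C:5](=O)/[C:8](=[CH:4]/O)[NH2:7]`, the carbamoyl carbon C5 and the amino nitrogen N7 both sit on C8, and C8 is drawn with a double bond to C4, which bears a hydroxyl group and a hydrogen atom. The step, written as `N[C:5](=O)/[C:8](=[CH:4]/O)[NH2:7]>>N[C:5](=O)[CH:4](O)[C-:8]=[NH2+:7]`, moves the carbamoyl group from one alkene carbon to its neighbour. C5-C4 forms and C5-C8 breaks, and C5, C4 and C8 make up a ring of three atoms at the transition state. The product is drawn with a negative formal charge on C8 and a positive one on N7. In the methyl member, `C/[C:4](O)=[C:8](\[C:5](N)=O)[NH2:7]`, the hydrogen atom on C4 is replaced by a methyl group and nothing else is altered. The change therefore stands directly on an atom that receives a new bond, the one that the migrating carbon must reach.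

From the structures one would expect the methyl group to make that arrival harder. The forecaster reasoned that C4 would end up quaternary in the methyl member and that the bridged geometry would leave the incoming carbamoyl group too little room there. It reasoned that a hydrogen atom at C4 would impose no such cost. The forecaster argued that weak donation from the methyl group into C4 would also make this carbon a poorer recipient of the migrating group. The hydroxyl group was thought to be the same influence in both cases.

For the energies a convention is needed: barriers are counted from the minimum at the reactant end of the path; unless something else is named they are given in electronic energy, in the gas phase, at ωB97M-V/def2-TZVP//B3LYP-D3(BJ)/def2-SVP. On the barriers of the pair, the blind forecast that the hydrogen member would have the lower barrier does not hold: the barrier in electronic energy above the minimum at the reactant end of the path at ωB97M-V/def2-TZVP//B3LYP-D3(BJ)/def2-SVP in the gas phase for the hydrogen member, 59.0 kcal/mol, and that for the methyl member, 59.2 kcal/mol, are about the same. Stated as a difference, the barrier in electronic energy above the minimum at the reactant end of the path at ωB97M-V/def2-TZVP//B3LYP-D3(BJ)/def2-SVP in the gas phase of the methyl member and that of the hydrogen member lie 0.2 kcal/mol apart, which counts as about the same.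

The substituent stands on C4. The bond to ask about next is C5-C4, and the calculation gives that C5-C4 at the transition state of the hydrogen member, 1.85 Å, is shorter than that bond at the transition state of the methyl member, 1.89 Å. Within the hydrogen member, C5-C4 at the transition state of the hydrogen member, 1.85 Å, is shorter than C5-C8, 1.90 Å. Within the methyl member, C5-C4 at the transition state of the methyl member, 1.89 Å, and C5-C8, 1.91 Å, are about the same.

For progress and charges, by bond order is meant the Wiberg bond order in the IAO basis, by charge the IAO charge, at B3LYP-D3(BJ)/def2-SVP. By this account C5-C8 and C5-C4 are about equally far along at the transition state of the hydrogen member, and the transition state is central in both members. At the substituted carbon itself the calculation finds that the charge on C4 at the transition state of the hydrogen member, 0.05 e, is more negative than that at the transition state of the methyl member, 0.21 e. For the remaining reacting atoms, the two members are about the same in the C5-C8 distance, the charge on C8 and the charge on C5, all at the transition state.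

As to where the step ends, the calculation gives that the reaction energy in electronic energy between the minima at the two ends of the path at ωB97M-V/def2-TZVP//B3LYP-D3(BJ)/def2-SVP in the gas phase for the hydrogen member, 34.7 kcal/mol, and that for the methyl member, 34.4 kcal/mol, are about the same.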